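Start with what sits where in the drawing: `FC(F)(F)[C:4]#[N+:8][O-:9].COc1ccc([N:7]=[C:6]=O)cc1>>COc1ccc(-[n:7]2[c:4](C(F)(F)F)[n:8][o:9][c:6]2=O)cc1`. On the left, C4 carries the trifluoromethyl group and is triple-bonded to N8. N8 holds O9, with a formal plus charge on N8 and a formal minus charge on O9. In the other molecule, N7 carries the para-methoxyphenyl group, and C6 stands between N7 and an unlabelled oxygen, with a double bond to each.

The step drawn here, read from left to right, is a 1,3-dipolar cycloaddition of a nitrile oxide to an isocyanate.

Two bonds form: C4-N7 and O9-C6. The chain C4, N8, O9 has its ends on C4 and O9, and N7 and C6 are directly bonded, so the new bonds join the two ends of the chain to that pair. The ring bonds C4-N8, N8-O9 and N7-C6 were already there in the two molecules. No atom leaves either molecule. The product is a five-membered ring that keeps the trifluoromethyl group on one ring carbon and a carbonyl oxygen on the other ring carbon, and the para-methoxyphenyl group stays on the ring nitrogen between them. The drawn product carries no formal charge.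

Open so far: the place of the transition state on the path, its height, and how far the forming bonds have come there.

Conventions for what comes next: the level is B3LYP-D3(BJ)/def2-SVP in the gas phase, the energies are given in electronic energy and a barrier is counted from the complex of the two partners, unless something else is named. As for the bonds, by bond order is meant the Wiberg bond order in the IAO basis.

The atoms to watch are C4 and N7 on one side, O9 and C6 on the other. For these two pairs, once 2% of the stretch of the path in which the bonds change lies behind, the electronic energy at B3LYP-D3(BJ)/def2-SVP in the gas phase has come to 21.4 kcal/mol above the complex of the two partners; C4-N7 measures 2.34 Å (bond order 0.07), O9-C6 measures 2.54 Å (0.05).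

Where on the path does the transition state lie? The transition state comes at 28% of the stretch of the path in which the bonds change. How high is the barrier? The calculation gives a barrier of 28.5 kcal/mol at B3LYP-D3(BJ)/def2-SVP in the gas phase, in electronic energy, above the complex of the two partners. Beside it stands a barrier of 28.6 kcal/mol at ωB97M-V/def2-TZVP//B3LYP-D3(BJ)/def2-SVP in the gas phase, in electronic energy, above the complex of the two partners.

How far have the two forming bonds come at the transition state? At the transition state the two forming bonds stand, on average, at 23% of their change in bond order; under 40% counts as early and over 60% as late, so it is early; the per cent of the stretch measures something else, the place on the way. Along the path the bonds change in one stage.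

Back to C4-N7 and O9-C6: once 50% of the stretch of the path in which the bonds change lies behind, the electronic energy at B3LYP-D3(BJ)/def2-SVP in the gas phase has come to 18.7 kcal/mol above the complex of the two partners; C4-N7 measures 1.81 Å (bond order 0.68), O9-C6 measures 2.05 Å (0.39).

Note that the point at 50% of that stretch is not the path's end: its energy stands 61.1 kcal/mol above the minimum at the product end of the path. Overall the step has a reaction energy of -42.4 kcal/mol at B3LYP-D3(BJ)/def2-SVP in the gas phase, in electronic energy, between the minima at the two ends of the path. B3LYP-D3(BJ)/def2-SVP puts this step's reaction energy too high: on the same geometries ωB97M-V/def2-TZVP gives -51.9 kcal/mol.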